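In `Br[c:9]1[cH:3][cH:6][cH:2]o1` the ring carbon C9 carries a bromine and stands next to the ring oxygen, as does the unsubstituted carbon C2 on the other side of that oxygen; C3 and C6 complete the four-carbon chain between them. In `[CH2:5]=[C:1](Cl)C(=O)OC` the alkene carbon C1 bears a chlorine and the methyl ester group, while C5 is a plain methylene end. Two new bonds, C9-C1 and C2-C5, close a six-membered carbocycle that the oxygen bridges, giving `COC(=O)[C@@:1]1(Cl)[CH2:5][C@H:2]2[CH:6]=[CH:3][C@:9]1(Br)O2`. In the drawn structures C3-C6 rises to a double bond, while C1-C5 drops to a single bond. At the saddle point the reacting atoms form a ring of six atoms, in the endo arrangement with the ester s-cis.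

The forecaster reasoned that the furan ring should give up its cyclic stabilisation on the way to the product. It reasoned that barriers of such additions should therefore be moderate, and that the energy released should stay limited. The forecaster thought that the C9-C1 end would be costly, since both carbons carry substituents. It expected this cost to push the barrier above that of an unsubstituted furan, and it expected the same cost to reduce the energy released on forming the bicyclic product with its two adjacent quaternary carbons.

A word on convention comes next: barriers are counted from the separated molecules; unless something else is named they are given in electronic energy, in the gas phase, at ωB97M-V/def2-TZVP//B3LYP-D3(BJ)/def2-SVP. For this saddle point the calculation yields a barrier of 18.0 kcal/mol in electronic energy above the separated molecules at ωB97M-V/def2-TZVP//B3LYP-D3(BJ)/def2-SVP in the gas phase. Concerning the height of the barrier, the blind forecast of 21.0 kcal/mol for the barrier in electronic energy above the separated molecules at ωB97M-V/def2-TZVP//B3LYP-D3(BJ)/def2-SVP in the gas phase lies 3.0 kcal/mol over the calculated value. The product side is described by a reaction energy in electronic energy between the separate, relaxed molecules of the two sides at ωB97M-V/def2-TZVP//B3LYP-D3(BJ)/def2-SVP in the gas phase that comes to -15.0 kcal/mol. The blind forecast of -13.0 kcal/mol for the reaction energy in electronic energy between the separate, relaxed molecules of the two sides at ωB97M-V/def2-TZVP//B3LYP-D3(BJ)/def2-SVP in the gas phase lies 2.0 kcal/mol over the calculated value and counts as a hit.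

The same geometries can be evaluated with other functionals and basis sets: the barrier in electronic energy above the separated molecules in the gas phase, always with the saddle point and the minima on both sides as optimised at B3LYP-D3(BJ)/def2-SVP, comes to 12.3 kcal/mol at B3LYP-D3(BJ)/def2-SVP, 16.2 kcal/mol at B3LYP-D3(BJ)/def2-TZVP, 14.9 kcal/mol at M06-2X/6-31G(d), 16.8 kcal/mol at ωB97X-D/def2-SVP and 18.0 kcal/mol at ωB97M-V/def2-TZVP. Seen from the level of the geometry, going from B3LYP-D3(BJ)/def2-SVP to B3LYP-D3(BJ)/def2-TZVP//B3LYP-D3(BJ)/def2-SVP, in electronic energy in the gas phase, raises the barrier, counted from the separated molecules, by 3.9 kcal/mol. With another functional, going from B3LYP-D3(BJ)/def2-SVP to M06-2X/6-31G(d)//B3LYP-D3(BJ)/def2-SVP, in electronic energy in the gas phase, raises the barrier, counted from the separated molecules, by 2.6 kcal/mol. Likewise, going from B3LYP-D3(BJ)/def2-SVP to ωB97X-D/def2-SVP//B3LYP-D3(BJ)/def2-SVP, in electronic energy in the gas phase, raises the barrier, counted from the separated molecules, by 4.4 kcal/mol.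

The medium is varied at the level of the geometry. For the polar medium, going from the gas phase to a conductor-like polarizable continuum model of acetonitrile at B3LYP-D3(BJ)/def2-SVP, in electronic energy, lowers the barrier, counted from the separated molecules, by 1.1 kcal/mol, and going from the gas phase to the SMD (solvation model based on density) continuum model of acetonitrile at B3LYP-D3(BJ)/def2-SVP, in electronic energy, lowers the barrier, counted from the separated molecules, by 1.5 kcal/mol. For the other medium, going from the gas phase to a conductor-like polarizable continuum model of toluene at B3LYP-D3(BJ)/def2-SVP, in electronic energy, moves the barrier, counted from the separated molecules, by 0.6 kcal/mol, which counts as about the same, and going from the gas phase to the SMD (solvation model based on density) continuum model of toluene at B3LYP-D3(BJ)/def2-SVP, in electronic energy, moves the barrier, counted from the separated molecules, by 0.5 kcal/mol, which counts as about the same.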